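`O=C1CC[N+:2](=[CH2:1])[N-:7]1.CC[C:8]#[C:9]C>>CC[C:8]1=[C:9](C)[N:7]2C(=O)CC[N:2]2[CH2:1]1`

`O=C1CC[N+:2](=[CH2:1])[N-:7]1.C[C:9]#[C:8]Br>>C[C:9]1=[C:8](Br)[CH2:1][N:2]2CCC(=O)[N:7]21`

Taken from left to right as drawn, each of the two reactions is a 1,3-dipolar cycloaddition of an azomethine imine to an alkyne.

The single change between the two structures is the group on C8: an ethyl group in the ethyl member, a bromine atom in the bromo member. On the left-hand side of each reaction stand two separate molecules. One is the azomethine imine, built on a five-membered ring. Its ring nitrogen N2 bears a positive formal charge and holds the methylene carbon C1 by a double bond; the adjacent ring nitrogen N7 bears a negative formal charge. The other is an alkyne, with its triple bond between C8 and C9. On the right-hand side stands one neutral molecule, made of two five-membered rings that share a nitrogen-nitrogen bond. It has two bonds that the left-hand side lacks: C1-C8 and N7-C9. No pair of atoms loses its bond outright: C1-N2 drops to a single bond, and C8-C9, a triple bond on the left, is a double bond on the right. The formal charges on N2 and N7 are gone. The changed group sits directly on C8, an atom whose bonds change: on the left-hand side at one end of the triple bond, on the right-hand side on a ring carbon of the double bond.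

What is compared throughout is the electronic reaction energy at B3LYP-D3(BJ)/def2-SVP; reactants and products keep their gas-phase structures, and the solvent model is applied to these in a single-point calculation; lower means more negative or less positive, and a lower member is named only where the two differ by more than 1.0 kcal/mol; one definition serves both members: right-hand side less left-hand side, taken between the separate, relaxed molecules of the two sides.

The reaction energies in the gas phase are -59.8 kcal/mol (the ethyl member) and -66.1 kcal/mol (the bromo member); the two differ by 6.3 kcal/mol, with the bromo member the lower.

In a conductor-like polarizable continuum model of acetonitrile the ethyl member shows a reaction energy of -51.0 kcal/mol, the bromo member one of -57.4 kcal/mol: the bromo member is lower in reaction energy by 6.4 kcal/mol.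

Subtracting the ethyl member's reaction energy from the bromo member's gives the energy of a formal exchange: the bromo member's reaction forwards, the ethyl member's backwards.

On going from the gas phase to the conductor-like model of acetonitrile the reaction energy of the ethyl member shifts by +8.8 kcal/mol, the one of the bromo member by +8.7 kcal/mol; that takes the difference from -6.3 kcal/mol to -6.4 kcal/mol: a change of 0.1 kcal/mol.

Within the class (263 counted pairs from 257 reactions), by size, reaction energies shift by 5.7 kcal/mol in the median and differences change by 0.6 kcal/mol; eight in ten differences change by no more than 1.3 kcal/mol; of 197 pairs with a lower member in the gas phase, that member is still the lower in the conductor-like model of acetonitrile in 179, the other one in none, and the call is too close in 18; the pairs counted for the class include this pair.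

On a further pair from this class, take the difference as it stands in the gas phase and use that value in the conductor-like model of acetonitrile: eight pairs out of ten stay within 1.3 kcal/mol; the ranking is kept in 179 of 197 ranked pairs; one reaction energy alone shifts by 5.7 kcal/mol in the median, at least double the 0.6 kcal/mol of a difference; the 1.3 kcal/mol reflects how the differences scatter, not how accurate the continuum model is.

In this pair the difference changes by 0.1 kcal/mol, within the rule's 1.3 kcal/mol; in the gas phase as in the conductor-like model of acetonitrile, the lower reaction energy belongs to the bromo member.

How often such an estimate holds was counted on some computed cases of the class; for further cases it may hold less often.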